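`O=C1CC[N+:9](=[CH2:5])[N-:7]1.O=C(C(F)(F)F)[CH:6]=[CH2:2]`

What, exactly, does a trifluoroacetyl group on C6 do, in place of a methyl group, to the step that joins an alkene to a dipole? The trifluoroacetyl member is drawn as `O=C1CC[N+:9](=[CH2:5])[N-:7]1.O=C(C(F)(F)F)[CH:6]=[CH2:2]>>O=C1CC[N:9]2[CH2:5][CH2:2][C@H:6](C(=O)C(F)(F)F)[N:7]12`. The methyl member keeps the same dipole, `[CH2:5]=[N+:9]1CCC(=O)[N-:7]1`, and takes `[CH2:2]=[CH:6]C` as its alkene. In both members C5-C2 forms and N7-C6 forms. The varied group sits on C6, an atom that takes on a new bond in this step, and C2 beside it takes on the other.

Two things have to be known. Does the barrier respond to this one change? And do the two new bonds respond alike? Any energy needs its terms stated: unless something else is named, an energy here is an electronic energy at ωB97M-V/def2-TZVP on geometries from B3LYP-D3(BJ)/def2-SVP in the gas phase and a barrier is counted from the separated molecules. The members are compared by their exo transition states, and the endo ones are left out. On the first question, from the methyl member to the trifluoroacetyl member the barrier in electronic energy above the separated molecules at ωB97M-V/def2-TZVP//B3LYP-D3(BJ)/def2-SVP in the gas phase goes down by 4.8 kcal/mol, from 8.3 kcal/mol to 3.5 kcal/mol.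

A barrier is one number; the structure at its top is another matter. The group stands on C6. The bond to ask about next is N7-C6. How long is it at each saddle point? In the optimised structures, N7-C6 at the transition state of the trifluoroacetyl member, 2.48 Å, is longer than that bond at the transition state of the methyl member, 2.32 Å. And what of the bond at the other end of the alkene? Here C5-C2 at the transition state of the trifluoroacetyl member, 2.05 Å, is shorter than that bond at the transition state of the methyl member, 2.17 Å.

Lengths are one measure, and the progress of each bond is another, with its own definition: by bond order is meant the Wiberg bond order in the IAO basis, at B3LYP-D3(BJ)/def2-SVP. Have the forming bonds come the same way in the two members? In the calculation, the mean share of their change in bond order that the two forming bonds have made at the transition state of the methyl member, 33%, and that at the transition state of the trifluoroacetyl member, 32%, are about the same. Where does that place the saddle points on the path? Computed from the same bond orders, the transition state is early in both members.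

How evenly do the two bonds change? Here the synchronicity at the transition state of the methyl member, 0.80, is larger than that at the transition state of the trifluoroacetyl member, 0.60. Which bond has come further in the trifluoroacetyl member? The answer is that C5-C2 is further along than N7-C6 at the transition state of the trifluoroacetyl member.

Where does each step end? For the products, the reaction energy in electronic energy between the separate, relaxed molecules of the two sides at ωB97M-V/def2-TZVP//B3LYP-D3(BJ)/def2-SVP in the gas phase for the trifluoroacetyl member, -43.7 kcal/mol, is higher than that for the methyl member, -46.7 kcal/mol. And what do the barriers look like at the level of the geometries? There the barrier in electronic energy above the separated molecules at B3LYP-D3(BJ)/def2-SVP in the gas phase for the methyl member, 3.5 kcal/mol, is higher than that for the trifluoroacetyl member, -3.1 kcal/mol.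

Does the N7-C6 distance go along with the barrier in these two members?

In this pair the lower barrier in electronic energy above the separated molecules at ωB97M-V/def2-TZVP//B3LYP-D3(BJ)/def2-SVP in the gas phase goes with the longer N7-C6 distance at the transition state.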